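`C/[N:5]=[CH:2]/[C:6]([N+](=O)[O-])=[C:7](/C)[CH3:9]`

H9-N5 has to be made and H9-C9 has to be broken in this reaction: `C/[N:5]=[CH:2]/[C:6]([N+](=O)[O-])=[C:7](/C)[CH3:9]>>C[NH:5]/[CH:2]=[C:6](/[N+](=O)[O-])[C:7](C)=[CH2:9]`.

As drawn, from left to right, this step is a [1,5] sigmatropic shift of hydrogen from a methyl group, cis to the imine carbon and facing the lone pair of nitrogen, to the nitrogen of a 1-azadiene, giving a dienamine.

Start with the left side. The reactant is an open chain of five heavy atoms, N5, C2, C6, C7 and C9, with groups on it. N5 bears a methyl group and is joined by a double bond to C2, a carbon with one hydrogen. C2 is joined by a single bond to C6, which carries the nitro group, and C6 is joined by a double bond to C7. C7 bears two methyl groups, and one of them, C9, holds H9.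

In the step, H9 passes from C9 to N5. C2-N5 drops to a single bond, C6-C2 rises to a double bond, C7-C6 drops to a single bond and C9-C7 rises to a double bond.

On the right stands the dienamine. Its N5 is an amine nitrogen that bears a methyl group and the former H9. Its C7 carries one methyl group and the methylene end, C9, which has two hydrogens.

Electronic energies in the gas phase are used throughout; reaction energies are differences between the reactant and the product, each at its lowest located minimum; the geometries come from B3LYP-D3(BJ)/def2-SVP and stay the same at both levels.

At M06-2X/def2-TZVP this step's reaction energy is -4.5 kcal/mol; at ωB97M-V/def2-TZVP it is -3.3 kcal/mol: the reaction energy shifts by +1.2 kcal/mol.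

Within the class, over 71 counted steps, the median shift is +1.1 kcal/mol, with eight of ten between +0.7 kcal/mol and +1.4 kcal/mol; among those counted, this step lies inside that span.

For a further step in this class, its reaction energy at M06-2X/def2-TZVP plus 1.1 kcal/mol stands for the one at ωB97M-V/def2-TZVP, give or take 0.4 kcal/mol (how far the span above reaches from its median); what the margin covers is the shift's spread among the counted steps, not the error of either level.

Applied to this step, the rule turns -4.5 kcal/mol into -3.4 kcal/mol (plus 1.1 kcal/mol), against -3.3 kcal/mol at ωB97M-V/def2-TZVP, 0.1 kcal/mol away, inside the margin.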